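Notes to self, the step as drawn: `c1cc(-c2ccncc2)c[c:9]([N+:7]#[C-:2])c1>>c1cc(-c2ccncc2)c[c:9]([C:2]#[N:7])c1`. The step drawn here, read from left to right, is a rearrangement of an isocyanide to a nitrile.

Start at C9. It is a carbon of a benzene ring, and both of its ring neighbours carry a hydrogen and nothing else. The only other substituent on that ring is a pyridine ring, meta to C9 and joined through the pyridine carbon para to the pyridine nitrogen. On the left, C9 carries the isocyano group: N7 is bound to C9 and triple-bonded to C2, and C2 is the end atom, with no further partner. The drawing puts a formal plus charge on N7 and a formal minus charge on C2. The left-hand molecule is therefore a neutral aryl isocyanide with two formal charges inside it. On the right, C9 carries the cyano group: C2 is bound to C9 and triple-bonded to N7, and now N7 is the end atom. This molecule is a nitrile, drawn with no formal charges at all. Two bonds change. C9-C2 forms, a new carbon-carbon bond between the ring and C2. C9-N7 breaks, and the ring carbon loses its link to nitrogen.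

Electronic energies in the gas phase are used throughout; each reaction energy is taken between the reactant and the product, each at its lowest located minimum; one set of geometries, optimised at B3LYP-D3(BJ)/def2-SVP, serves both levels. This step's reaction energy reads -19.1 kcal/mol at B3LYP-D3(BJ)/def2-SVP and -20.8 kcal/mol at B3LYP-D3(BJ)/def2-TZVP, a shift of -1.7 kcal/mol. In this class, with 192 steps counted, shifts run from -1.7 kcal/mol to -1.3 kcal/mol in eight cases of ten, with a median of -1.6 kcal/mol; among those counted, this step lies at the lower end of that span. Given a further step of the class, take 1.6 kcal/mol off the value at B3LYP-D3(BJ)/def2-SVP, and the result estimates its reaction energy at B3LYP-D3(BJ)/def2-TZVP; the margin is 0.3 kcal/mol, that span's farthest reach from its median; such a margin covers the move from one level to the other and says nothing of the error left at the second. For this step the rule yields -19.1 kcal/mol less 1.6 kcal/mol, that is -20.7 kcal/mol; the calculation at B3LYP-D3(BJ)/def2-TZVP has -20.8 kcal/mol, 0.1 kcal/mol away, inside the margin.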